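How high is the barrier when the carbonyl-nitrogen bond of an aryl amide turns in each of these molecules? We put both on the board: first molecule A, `Cc1cc(C)c(c(c1)C)S(=O)(=O)N1[C@H](CCC1)C[NH:8][C:6](=[O:1])[C:3]([NH:7][c:2]1ccccc1C#N)=[O:5]`, then molecule B, `c1(c2c(c(Nc3cccc(C(F)(F)F)c3)no2)ccc1Cl)C(Nc1cn[c:10]([n:15]c1)[NH:9][C:12](=[O:11])[CH3:14])=O`. The neural network potential OrbMol v2 produced both energies and geometries. We start with what the drawings share. At C3-N7 of molecule A and at C12-N9 of molecule B, a carbonyl carbon meets a nitrogen that carries a hydrogen and an aromatic ring carbon. In each the step is a turn about the carbon-nitrogen bond of an N-aryl amide. Now we mark what differs at the axis. In molecule A the carbonyl carbon C3 holds O5 and is bonded to C6, a second carbonyl carbon bearing O1 and N8, while C2 belongs to a benzene ring with a nitrile on the neighbouring ring carbon. In molecule B the carbonyl carbon C12 holds O11 and the methyl carbon C14, while C10 sits in a pyrimidine ring between N15 and a second ring nitrogen.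

We follow molecule A first and write a column beside its drawing. C2 and H7 of molecule A trade places: C2 is on the side of O5 before the turn, H7 after the turn. At the transition state the torsion angle O5-C3-N7-H7 of molecule A comes to 116°; it is about 175° before the turn and about 5° after the turn. The torsion O5-C3-N7-C2 of molecule A reads -112° at the transition state, against about 0° before the turn and about -170° after the turn. At the transition state C2 and H7 of molecule A straddle the carbonyl plane and lean away from O5. We now add the bond lengths to the column. C3-N7 of molecule A is 1.35 Å before the turn, 1.43 Å at the saddle point and 1.36 Å after the turn. C3-C6 of molecule A keeps the value 1.54 Å from start to end. The total of the bond angles around N7 of molecule A reads about 345° at the saddle point, against 360° before the turn and 360° after the turn. N7-C2 of molecule A turns as well on the way. The tilt about C6-C3, counted from flat, of molecule A reads about 15° at the saddle point, against about 0° before the turn and about 15° after the turn. On the drawing, the chain N7-C3-C6 links the atoms that carry H7 and O1. The distance H7···O1 of molecule A goes from 2.2 Å before the turn to 2.7 Å at the transition state and to 3.8 Å after the turn. We draw a line under the geometry and open the energy column. Energies are gas-phase electronic energy, counted from the starting minimum. We write down a climb of 18.3 kcal/mol to the saddle point for molecule A, and beside it 14.3 kcal/mol for the reverse step of molecule A. A single starting conformer stands behind each barrier. The second minimum of molecule A sits 4.0 kcal/mol above the first.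

We give molecule B the same column. H9 and C10 of molecule B trade places: H9 is on the side of O11 before the turn, C10 after the turn. Before the turn the torsion O11-C12-N9-H9 of molecule B is about 0°, at the saddle point 77°, after the turn about 170°. At the transition state the torsion O11-C12-N9-C10 of molecule B comes to -60°; it is about 180° before the turn and about 0° after the turn. At the saddle point H9 and C10 of molecule B straddle the carbonyl plane and lean toward O11. We enter the lengths again. Before the turn C12-N9 of molecule B is 1.39 Å, at the transition state 1.46 Å, after the turn 1.39 Å. Before the turn C12-C14 of molecule B is 1.50 Å, at the transition state 1.50 Å, after the turn 1.51 Å. C12-O11 of molecule B reads 1.20 Å at the saddle point, against 1.21 Å before the turn and 1.20 Å after the turn. At the transition state the angle sum at N9 of molecule B comes to about 345°; it is 360° before the turn and 359° after the turn. The tilt about N9-C10, counted from flat, of molecule B goes from about 0° before the turn to about 30° at the transition state and to about 20° after the turn. The energy column now takes a saddle point 12.8 kcal/mol above the start for molecule B, along with a barrier of 8.4 kcal/mol for the way back of molecule B. Counted from the start, the final form of molecule B is 4.4 kcal/mol higher. Each molecule has one computed transition state here, and others may exist. We set the columns side by side on the board. The barrier of molecule A is 5.5 kcal/mol higher than that of molecule B. We keep the drawings in view: C6 stands at C3 where C14 stands at C12, the ring at C2 is a benzene where the ring at C10 is a pyrimidine, N8 leads through a methylene to a pyrrolidine ring with a sulfonyl group on its nitrogen, and the pyrimidine carries an amide link to a fused ring system. These are different molecules, so a gap in barrier need not come from the axis alone. We add one line under both columns. The potential approximates ωB97M-V/def2-TZVPD.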